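`CN(C)C(=O)[CH2:3][C:2](C)(C)[Se@:1](C)=[O:8]`

C2 carries two methyl groups and the selenium atom Se1, and its neighbour C3 carries H3, a second hydrogen and the carbonyl carbon of the dimethylamide group. Se1 bears a methyl group and the oxygen O8. The step is drawn as `CN(C)C(=O)[CH2:3][C:2](C)(C)[Se@:1](C)=[O:8]>>CN(C)C(=O)[CH:3]=[C:2](C)C.C[Se:1][OH:8]`. The step drawn here, read from left to right, is a selenoxide syn elimination. Bonds H3-C3 and C2-Se1 break, H3-O8 forms, C3-C2 rises to a double bond, and Se1-O8 drops to a single bond. The transition state is s-cis: the oxygen of the non-reacting carbonyl group on C3 lies on the same side of its bond to C3 as the forming double bond C3-C2.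

From these structures one would expect O8 to reach over to H3 in one cyclic transition state, without strong separation of charge. The forecaster reasoned that the carbon-selenium bond at C2 would be weak. It reasoned that the amide carbonyl would polarise the bond to H3 and ease its transfer to O8. The forecaster expected the forming double bond to enter conjugation with that carbonyl, and it thought that the s-cis shape would keep this stabilisation. These features should bring the barrier below that of a simple alkyl selenoxide. For the energy of the whole step, the forecaster reasoned that a strong selenium-oxygen double bond would be traded for an oxygen-hydrogen bond and a carbon-carbon pi bond. It reasoned that a weak carbon-selenium bond and an activated carbon-hydrogen bond would be lost. It expected a conjugated trisubstituted alkene and a stable selenenic acid to leave the products below the reactant in electronic energy, though it was mistaken to call the acid stable, as simple selenenic acids are reactive and short-lived.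

Here the level is ωB97M-V/def2-TZVP//B3LYP-D3(BJ)/def2-SVP in the gas phase, energies are told in electronic energy and a barrier is measured from the reactant at its lowest located minimum, save where something else is named. The calculation finds a barrier of 18.9 kcal/mol at ωB97M-V/def2-TZVP//B3LYP-D3(BJ)/def2-SVP in the gas phase, in electronic energy, above the reactant at its lowest located minimum. On the height of this climb, the blind forecast of 17.0 kcal/mol for the barrier in electronic energy above the reactant at its lowest located minimum at ωB97M-V/def2-TZVP//B3LYP-D3(BJ)/def2-SVP in the gas phase lies 1.9 kcal/mol under the calculated value and counts as a hit. A second starting point lies on the path itself, and from there the same saddle point stands at a barrier of 17.3 kcal/mol at ωB97M-V/def2-TZVP//B3LYP-D3(BJ)/def2-SVP in the gas phase, in electronic energy, above the minimum at the reactant end of the path.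

The same geometries can be taken to other levels. One set of structures, the saddle point and the minima on both sides as optimised at B3LYP-D3(BJ)/def2-SVP, gives a barrier in electronic energy above the reactant at its lowest located minimum in the gas phase of 11.2 kcal/mol at B3LYP-D3(BJ)/def2-SVP, 17.3 kcal/mol at M06-2X/6-31G(d), 11.4 kcal/mol at PBE0-D3(BJ)/def2-SVP, 14.8 kcal/mol at PBE0-D3(BJ)/def2-TZVP and 18.9 kcal/mol at ωB97M-V/def2-TZVP. In electronic energy in the gas phase, the change from B3LYP-D3(BJ)/def2-SVP to PBE0-D3(BJ)/def2-SVP//B3LYP-D3(BJ)/def2-SVP moves the barrier, counted from the reactant at its lowest located minimum, by 0.2 kcal/mol: the two values count as about the same. In electronic energy in the gas phase, the change from B3LYP-D3(BJ)/def2-SVP to PBE0-D3(BJ)/def2-TZVP//B3LYP-D3(BJ)/def2-SVP raises the barrier, counted from the reactant at its lowest located minimum, by 3.6 kcal/mol. In electronic energy in the gas phase, the change from B3LYP-D3(BJ)/def2-SVP to M06-2X/6-31G(d)//B3LYP-D3(BJ)/def2-SVP raises the barrier, counted from the reactant at its lowest located minimum, by 6.1 kcal/mol.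

The step closes with a reaction energy of -8.1 kcal/mol at ωB97M-V/def2-TZVP//B3LYP-D3(BJ)/def2-SVP in the gas phase, in electronic energy, between the minima at the two ends of the path. The geometry's own level gives a reaction energy of -11.1 kcal/mol at B3LYP-D3(BJ)/def2-SVP in the gas phase, in electronic energy, between the minima at the two ends of the path. The fragments come to a reaction energy of 1.9 kcal/mol at ωB97M-V/def2-TZVP//B3LYP-D3(BJ)/def2-SVP in the gas phase, in electronic energy, between the separate, relaxed molecules of the two sides. The blind forecast of -8.0 kcal/mol for the reaction energy in electronic energy between the separate, relaxed molecules of the two sides at ωB97M-V/def2-TZVP//B3LYP-D3(BJ)/def2-SVP in the gas phase lies 9.9 kcal/mol under the calculated value.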